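`CC[N+:7](=[CH2:5])[O-:1].COC(=O)CC[C:4]#[CH:2]`

What does exchanging the (methoxycarbonyl)methyl group for the acetoxymethyl group do to the barrier and the transition state of this nitrone-alkyne cycloaddition?

The nitrone `CC[N+:7](=[CH2:5])[O-:1]` carries an ethyl group on N7, a methylene end at C5 and the negative oxygen O1. The alkyne has a hydrogen on C2 and a saturated chain on C4. In the (methoxycarbonyl)methyl member, `COC(=O)CC[C:4]#[CH:2]`, two methylene carbons separate C4 from the carbonyl carbon of an ester; in the acetoxymethyl member, `CC(=O)OCC[C:4]#[CH:2]`, they separate C4 from the ester oxygen. The variable part sits not on a reacting atom but on a neighbour of one. As drawn, `CC[N+:7](=[CH2:5])[O-:1].COC(=O)CC[C:4]#[CH:2]>>CC[N:7]1[CH2:5][CH:2]=[C:4](CCC(=O)OC)[O:1]1`, two bonds form, C5-C2 and O1-C4.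

From the structures one would expect the change to act only through the saturated chain. The forecaster reasoned that an oxygen on that chain would pull slightly harder on the alkyne than a carbonyl carbon would. The forecaster argued that the carbonyl of the (methoxycarbonyl)methyl chain might also make a weak contact with the nitrone. The forecaster concluded that these effects would partly cancel and that the two barriers would be about the same.

Here the level is ωB97M-V/def2-TZVP//B3LYP-D3(BJ)/def2-SVP in the gas phase, energies are told in electronic energy and a barrier is measured from the separated molecules, save where something else is named. The blind forecast that the two barriers would come out about the same does not hold: the barrier in electronic energy above the separated molecules at ωB97M-V/def2-TZVP//B3LYP-D3(BJ)/def2-SVP in the gas phase for the acetoxymethyl member, 11.5 kcal/mol, is higher than that for the (methoxycarbonyl)methyl member, 10.0 kcal/mol. On the size of the gap, the blind forecast of 0.3 kcal/mol for the gap between the two barriers in electronic energy above the separated molecules at ωB97M-V/def2-TZVP//B3LYP-D3(BJ)/def2-SVP in the gas phase came out 1.2 kcal/mol too small. The barrier in electronic energy above the separated molecules at ωB97M-V/def2-TZVP//B3LYP-D3(BJ)/def2-SVP in the gas phase of the acetoxymethyl member lies 1.5 kcal/mol above that of the (methoxycarbonyl)methyl member.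

Now the two transition states. The variable part hangs on the chain at C4. The bond to ask about next is O1-C4. In the optimised structures, O1-C4 at the transition state of the acetoxymethyl member, 2.19 Å, is shorter than that bond at the transition state of the (methoxycarbonyl)methyl member, 2.23 Å. The other new bond is C5-C2. The calculation has lengths of 2.13 Å for C5-C2 and 2.23 Å for O1-C4 at the transition state of the (methoxycarbonyl)methyl member, and lengths of 2.15 Å for C5-C2 and 2.19 Å for O1-C4 at the transition state of the acetoxymethyl member.

How far have the bonds come? The bond orders are of Wiberg's kind, in the IAO basis, at B3LYP-D3(BJ)/def2-SVP. The two members are about the same in the C5-C2 distance, the share of its change in bond order that C5-C2 has made and the share of its change in bond order that O1-C4 has made, all at the transition state. The transition state is early in both members.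

The step ends at `CCN1CC=C(CCC(=O)OC)O1` and `CCN1CC=C(CCOC(C)=O)O1`, and the reaction energy in electronic energy between the separate, relaxed molecules of the two sides at ωB97M-V/def2-TZVP//B3LYP-D3(BJ)/def2-SVP in the gas phase for the (methoxycarbonyl)methyl member, -52.7 kcal/mol, and that for the acetoxymethyl member, -52.6 kcal/mol, are about the same.

One last comparison concerns the barriers, where the barrier in electronic energy above the separated molecules at B3LYP-D3(BJ)/def2-SVP in the gas phase for the acetoxymethyl member, 5.0 kcal/mol, is higher than that for the (methoxycarbonyl)methyl member, 2.9 kcal/mol.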